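The ring of atoms in which the bonds change can be read from the labels of the step as drawn: `[N-:3]=[N+:8]=[O:5].c1cncc([C:6]#[CH:9])c1>>c1cncc(-[c:6]2[o:5][n:8][n:3][cH:9]2)c1`. As drawn, from left to right, this step is a 1,3-dipolar cycloaddition of nitrous oxide to an alkyne. On the left stand two separate molecules. One, `[N-:3]=[N+:8]=[O:5]`, is nitrous oxide, an open chain of three atoms with N8 in the middle. N8 carries the formal positive charge, the terminal atom N3 carries the formal negative charge, and the other terminal atom, O5, carries no formal charge. The other molecule, `c1cncc([C:6]#[CH:9])c1`, is an alkyne with the triple bond C6-C9. C6 bears a pyridine ring, attached at the position meta to the ring nitrogen, and C9 bears one hydrogen atom. On the right stands a single molecule, `c1cncc(-[c:6]2[o:5][n:8][n:3][cH:9]2)c1`, with a new ring of five atoms, three of them the chain O5, N8 and N3, and two of them the carbons C6 and C9. Two bonds form. O5-C6 joins the oxygen end of the chain to the alkyne carbon that bears the pyridine ring, and N3-C9 joins the nitrogen end to the alkyne carbon that bears hydrogen. O5-N8, double on the left, drops to a single bond. C6-C9, triple on the left, is a bond of the new ring on the right. The product as drawn has no formal charges. The geometries, the harmonic frequencies and the energies all come from one level, B3LYP-D3(BJ)/def2-SVP in the gas phase; in this class two molecules become one; each reaction energy is the difference between the separate, relaxed molecules of the two sides: what the product side has, less what the reactant side has. A correction of +3.6 kcal/mol leads from this step's reaction energy of -45.4 kcal/mol in electronic energy to -41.8 kcal/mol with zero-point energy. Zero-point energy is what vibrations hold even at absolute zero, and the correction is its change from the reactant side to the product side; where two molecules join, part of their translation and rotation turns into new vibrations, which add to the product side's zero-point energy. Taking every class together, over 30,156 computed steps in which two molecules become one, none larger than 28 non-hydrogen atoms, the corrections have +4.5 kcal/mol as their median, and four in five of them lie from +3.4 kcal/mol to +5.6 kcal/mol; for a similar step of a class not counted here the rule by the count of molecules says: add 4.5 kcal/mol to its electronic reaction energy; margin 1.1 kcal/mol. That margin comes from the classes counted, most of them cycloadditions, and holds less often outside them. In this one class 119 steps are counted: median correction +3.6 kcal/mol, four fifths of them between +3.3 kcal/mol and +3.8 kcal/mol; this step lies inside that range. On a further step of the class the estimate of the reaction energy with zero-point energy is its electronic reaction energy plus 3.6 kcal/mol, with a margin of 0.3 kcal/mol, and at least four in five of the counted corrections lie that near the median; a margin here is on the correction alone, not on the reaction energy's own accuracy. Here the rule by the count of molecules yields -40.9 kcal/mol and the calculation -41.8 kcal/mol: a gap of 0.9 kcal/mol, inside that rule's margin of 1.1 kcal/mol. With the class's median, -45.4 kcal/mol plus 3.6 kcal/mol, the estimate for this step, -41.8 kcal/mol, meets the computed value to the tenth; on this step the class's rule is the closer of the two.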